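In `COC(=O)[C:5]#[N+:1][N-:9]C.CCC[C:8]#[N:2]>>CCC[c:8]1[n:9](C)[n:1][c:5](C(=O)OC)[n:2]1`, a methyl ester group sits on C5, a methyl group on N9 and a propyl chain on C8. The step drawn here, read from left to right, is a 1,3-dipolar cycloaddition of a nitrile imine to a nitrile. The nitrile imine is an open chain of three atoms: C5 is joined to N1 by a triple bond, N1 is joined to N9 by a single bond, and the formal charges stand as plus on N1 and minus on N9. Its partner is an uncharged nitrile, with a triple bond between C8 and N2. The product is a triazole, a ring of five atoms, three of them nitrogen and two carbon. Two bonds are new on the product side, C5-N2 and N9-C8, and no bond between labelled atoms is gone. The triple bonds C5-N1 and N2-C8 of the left side are ring bonds on the right, and the formal charges of the left side are absent from the product. Within the ring, N2 lies between C5 and C8, and N1 lies between C5 and N9.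

All energies are electronic energies in the gas phase; by reaction energy is meant the difference between the separate, relaxed molecules of the two sides; one set of geometries, optimised at B3LYP-D3(BJ)/def2-SVP, serves both levels. For this step the calculation gives a reaction energy of -75.0 kcal/mol at B3LYP/def2-SVP and of -81.2 kcal/mol at B3LYP-D3(BJ)/def2-SVP; the shift is -6.2 kcal/mol. Within the class, over 63 counted steps, the median shift is -6.2 kcal/mol and eight of ten fall between -7.2 kcal/mol and -4.5 kcal/mol; this step is among those counted and lies inside that span. As to a further step of the class, the reaction energy at B3LYP-D3(BJ)/def2-SVP is estimated as the one at B3LYP/def2-SVP less 6.2 kcal/mol; 1.7 kcal/mol is the margin, as far as that span reaches from the median; the margin is on the shift between the two levels alone, not on how accurate either level is. On this step -75.0 kcal/mol less 6.2 kcal/mol gives -81.2 kcal/mol, which is the value computed at B3LYP-D3(BJ)/def2-SVP to the tenth.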